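The bonds to make and break can be read off the drawing: `COC(=O)C[C:5]#[N+:4][CH-:8]/[CH:6]=[N:2]/C>>COC(=O)C[c:5]1[n:2](C)[cH:6][cH:8][n:4]1`. As drawn, from left to right, this step is a ring closure of a C-imidoyl nitrile ylide to an imidazole.

The one bond to make is C5-N2, and no bond has to break. In the reactant, C5 is the carbon of a triple bond to N4, and it bears a methylene group that leads on to a methyl ester. N4 carries a formal positive charge and is joined to C8, a carbon with one hydrogen and a formal negative charge. C8 is bonded to C6, a carbon that also has one hydrogen, and C6 is doubly bonded to N2, which bears a methyl group. The new bond from N2 to C5 closes a five-membered ring of C5, N2, C6, C8 and N4. In the product, C8-C6 rises to a double bond and C6-N2 drops to a single bond. C5-N4, triple in the reactant, becomes a ring bond of the imidazole. The product carries no formal charges, and its C5 stands between the two ring nitrogens.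

A solvent model enters by single points alone, on the geometries optimised in the gas phase; barriers are heights above the reactant at its lowest located minimum; one level serves throughout, B3LYP-D3(BJ)/def2-SVP, and the energies are electronic. This step's barrier stands at 1.1 kcal/mol in the gas phase and at 1.8 kcal/mol in a conductor-like polarizable continuum model of acetonitrile, a shift of +0.7 kcal/mol with the change of medium. Looking at all 77 counted steps of this class, the shift of the barrier has +0.9 kcal/mol as its median and +0.5 kcal/mol to +1.3 kcal/mol as the span of eight in ten; this step, itself counted, lies within that span. Turning to a further step of this class, add 0.9 kcal/mol to its barrier in the gas phase to estimate the one in the conductor-like model of acetonitrile; the margin that goes with the estimate is 0.4 kcal/mol, the farthest that the span runs from its median; what the margin covers is the shift's spread among the counted steps, not a model's error. Worked through for this step, 1.1 kcal/mol plus 0.9 kcal/mol equals 2.0 kcal/mol; in the conductor-like model of acetonitrile the calculation finds 1.8 kcal/mol, and that leaves 0.2 kcal/mol, inside the margin; with nothing added the gap would be 0.7 kcal/mol.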